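`CO[c:1]1o[cH:8][cH:4][cH:5]1.O=C[C:3](Br)=[CH2:2]`

Notes for later: four furan cycloadditions, one partner. Start with what sits on the reacting atoms. C1 carries the group that varies and is bonded to the ring oxygen and to C5. C8, on the other side of that oxygen, carries a hydrogen. The partner is `[CH2:2]=[C:3](Br)C=O` every time: C2 is a bare methylene end, and C3 carries a bromine and a formyl group. The furans are `COc1ccco1` in the methoxy member, `Brc1ccco1` in the bromo member, `Clc1ccco1` in the chloro member and `CCc1ccco1` in the ethyl member. Written with labels, the methoxy reaction is `CO[c:1]1o[cH:8][cH:4][cH:5]1.O=C[C:3](Br)=[CH2:2]>>CO[C@@:1]12O[C@@H:8]([CH:4]=[CH:5]1)[C@@:3](Br)(C=O)[CH2:2]2`.

All four make the same changes. C1-C2 forms and C8-C3 forms. C1-C5 drops to a single bond, C4-C8 drops to a single bond, C2-C3 drops to a single bond, and C5-C4 rises to a double bond. The reacting atoms C1, C2, C3, C8, C4 and C5 form a ring of six atoms at the transition state. Sorting by the atom attached to C1: the methoxy member has an oxygen there, the ethyl member a carbon, and the bromo and chloro members a halogen.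

The forecaster reasoned that anything pushing electron density into the furan ring should lower the barrier and that anything pulling density out should raise it. It reasoned that the methoxy group would be the strongest donor and would give the lowest barrier. The ethyl group was expected to come next as a mild donor. The forecaster thought that both halogens would pull density out of the ring and make the furan a poorer partner. It reasoned that bromine would withdraw less than chlorine and that the bromo member should sit slightly below the chloro member. The expected order of rising barriers would then be methoxy, ethyl, bromo, chloro.

Now the energies. The level is ωB97M-V/def2-TZVP//B3LYP-D3(BJ)/def2-SVP in the gas phase and the energies are given in electronic energy, unless something else is named; a barrier is counted from the separated molecules. On the ordering of the four, the blind forecast that the barriers would rise in the order the methoxy member, the ethyl member, the bromo member and the chloro member holds as far as the calculation tells them apart: in rising order of the barrier in electronic energy above the separated molecules at ωB97M-V/def2-TZVP//B3LYP-D3(BJ)/def2-SVP in the gas phase: the ethyl member, 15.8 kcal/mol, and the methoxy member, 16.0 kcal/mol, about the same; the bromo member, 17.2 kcal/mol, and the chloro member, 17.2 kcal/mol, about the same. In the calculation the spread is a range of 1.4 kcal/mol between the lowest and the highest value of the barrier in electronic energy above the separated molecules at ωB97M-V/def2-TZVP//B3LYP-D3(BJ)/def2-SVP in the gas phase in the series.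

Reaction energies next. The calculation gives a reaction energy of -17.1 kcal/mol in electronic energy between the separate, relaxed molecules of the two sides at ωB97M-V/def2-TZVP//B3LYP-D3(BJ)/def2-SVP in the gas phase for the methoxy member. Then comes a reaction energy of -16.0 kcal/mol in electronic energy between the separate, relaxed molecules of the two sides at ωB97M-V/def2-TZVP//B3LYP-D3(BJ)/def2-SVP in the gas phase for the bromo member. Beside it stands a reaction energy of -16.1 kcal/mol in electronic energy between the separate, relaxed molecules of the two sides at ωB97M-V/def2-TZVP//B3LYP-D3(BJ)/def2-SVP in the gas phase for the chloro member. The fourth value is a reaction energy of -14.5 kcal/mol in electronic energy between the separate, relaxed molecules of the two sides at ωB97M-V/def2-TZVP//B3LYP-D3(BJ)/def2-SVP in the gas phase for the ethyl member. Does the reaction energy go along with the barrier here? Among the four members, in two of the three pairs that differ in both, the lower barrier in electronic energy above the separated molecules at ωB97M-V/def2-TZVP//B3LYP-D3(BJ)/def2-SVP in the gas phase goes with the higher reaction energy between the separate, relaxed molecules of the two sides, in the other one with the lower: the two do not go one way together; in one further pair the barrier differs though the reaction energy does not.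

Next, the geometry at the saddle point. The optimised structures have a C8-C3 distance of 2.42 Å at the transition state of the methoxy member and a C8-C3 distance of 2.60 Å at the transition state of the bromo member. The other two have a C8-C3 distance of 2.57 Å at the transition state of the chloro member and a C8-C3 distance of 2.61 Å at the transition state of the ethyl member. Does this distance go along with the barrier? Among the four members, in two of the three pairs that differ in both, the lower barrier in electronic energy above the separated molecules at ωB97M-V/def2-TZVP//B3LYP-D3(BJ)/def2-SVP in the gas phase goes with the shorter C8-C3 distance at the transition state, in the other one with the longer: the two do not go one way together; in one further pair the barrier differs though that distance does not.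

Next come the two new bonds. By bond order is meant the Wiberg bond order in the IAO basis, at B3LYP-D3(BJ)/def2-SVP. C1-C2 stands at 56% of its change in bond order at the transition state of the methoxy member, and C8-C3 stands at 28% of its change in bond order. On to the halogens: C1-C2 stands at 59% of its change in bond order at the transition state of the bromo member, and C8-C3 stands at 21% of its change in bond order. Next, C1-C2 stands at 58% of its change in bond order at the transition state of the chloro member, and C8-C3 stands at 23% of its change in bond order. Then C1-C2 stands at 62% of its change in bond order at the transition state of the ethyl member, and C8-C3 stands at 21% of its change in bond order.

How evenly do the two new bonds change? The structures carry a synchronicity of 0.66 at the transition state of the methoxy member and a synchronicity of 0.53 at the transition state of the bromo member. The remaining pair carries a synchronicity of 0.56 at the transition state of the chloro member and a synchronicity of 0.50 at the transition state of the ethyl member. As for position along the path, the transition state is central in all four members.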